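`Clc1ccc([C:9](c2ccc(Cl)cc2)=[O+:1][O-:4])cc1.[OH2:6]`

Two chlorophenyl rings sit on C9 in the step `Clc1ccc([C:9](c2ccc(Cl)cc2)=[O+:1][O-:4])cc1.[OH2:6]>>Clc1ccc([C:9](c2ccc(Cl)cc2)([O:1][OH:4])[OH:6])cc1`, and the third neighbour of C9 is O1, which is drawn with a positive formal charge and carries O4 with a negative one. The step drawn here, read from left to right, is an addition of the O-H bond of a single water or alcohol molecule across a carbonyl oxide, computed in the gas phase. Partner A is `[O-:4][O+:1]=[C:9](c1ccc(Cl)cc1)c1ccc(Cl)cc1`, which bears O1, O4 and C9, and partner B is `[OH2:6]`, which bears O6 and H6. Read from the drawing, O6 has to attach to C9, and H6 has to pass from O6 to O4. The bonds C9-O6 and O4-H6 form, O6-H6 breaks, and C9-O1 drops to a single bond. The chlorine atoms stand on the rings and take part in none of these changes. The drawing leaves several questions open. How long are the reacting bonds at the transition state, and how far has each come? Do the changes run in one stage or in several? Which partner gives electrons to the other, and what does it cost to bend each partner into shape?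

The optimised saddle point has C9-O6 at 2.04 Å and O4-H6 at 1.34 Å and O6-H6 at 1.13 Å at the transition state. The new bonds end up with a C9-O6 distance of 1.41 Å at the product end of the path and an O4-H6 distance of 0.98 Å. For the breaking bond, the path starts from an O6-H6 distance of 0.98 Å at the reactant end of the path. Distances alone leave the progress of each bond open, and bond orders come in here. The charges are IAO charges and the bond orders are of Wiberg's kind, in the IAO basis, at B3LYP-D3(BJ)/def2-SVP. C9-O6 has made 33% of its change in bond order at the transition state, and O4-H6 has made 35% of its change in bond order. For the breaking bond, O6-H6 has made 33% of its change in bond order. At the transition state, O4-H6 and O6-H6 are about equally far along, and along the path O4-H6 and O6-H6 change together. On average the three forming and breaking bonds stand at 33% of their change in bond order at the transition state, and the transition state is early. As for the course of the path, along the path the bonds change in one stage.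

Energies enter with the question of electron flow. Read every energy as free energy (harmonic, 1 atm) at ωB97M-V/def2-TZVP on geometries from B3LYP-D3(BJ)/def2-SVP in the gas phase unless the sentence names something else, and every barrier as measured from the complex of the two partners. Among the frontier orbitals, the gap from the HOMO of partner A to the LUMO of partner B at B3LYP-D3(BJ)/def2-SVP, 7.3 eV, is larger than the gap from the HOMO of partner B to the LUMO of partner A at B3LYP-D3(BJ)/def2-SVP, 5.1 eV. On the oxygen of partner B, the calculation has O6 with a charge of -0.72 e at the reactant end of the path and O6 with a charge of -0.63 e at the transition state. Bending the two partners comes at a price: the electronic distortion energy of partner A at B3LYP-D3(BJ)/def2-SVP in the gas phase, 16.5 kcal/mol, is larger than that of partner B, 11.8 kcal/mol. The distorted pair then meets with an electronic interaction energy of -33.0 kcal/mol between the two distorted partners at the transition state at B3LYP-D3(BJ)/def2-SVP in the gas phase. How high is the step as a whole? The calculation gives a 9.2 kcal/mol barrier at ωB97M-V/def2-TZVP//B3LYP-D3(BJ)/def2-SVP in the gas phase, in free energy (harmonic, 1 atm), above the complex of the two partners. Where does the step end? The path closes with a reaction energy of -29.0 kcal/mol at ωB97M-V/def2-TZVP//B3LYP-D3(BJ)/def2-SVP in the gas phase, in free energy (harmonic, 1 atm), between the minima at the two ends of the path.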